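Before you reach for any energy, look at what is drawn. Here is the cyanomethyl member: `N#CC[CH2:7][c:8]1[n:6][o:9][c:1](=O)[o:2]1>>N#CC[CH2:7][N:6]=[C:8]=[O:2].O=[C:1]=[O:9]`. The reactant has a five-membered ring. Ring atom C8 carries the methylene carbon C7, and C7 carries the cyanomethyl group. Now the other member, `CCC(=O)[CH2:7][c:8]1[n:6][o:9][c:1](=O)[o:2]1`. It has the same ring and the same methylene carbon, with a propanoyl group on C7 in place of the cyanomethyl group.

What has to happen to these molecules? C7-N6 forms, while C7-C8, N6-O9 and C1-O2 break. Carbon dioxide leaves, and an isocyanate remains. Where does the varied group stand relative to all this? It stands on C7, an atom that gains one bond and loses another.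

What would you have expected from these structures alone? The forecaster pictured C7 moving from C8 onto N6 with a partial positive charge. It reasoned that a group pulling electron density from C7 would raise the barrier. It judged the inductive pull of the propanoyl group to be weaker than that of the cyano group. The forecaster expected the propanoyl member to have the lower barrier, and it guessed a figure for the gap.

The level is ωB97M-V/def2-TZVP//B3LYP-D3(BJ)/def2-SVP in the gas phase and the energies are given in electronic energy, unless something else is named; a barrier is counted from the reactant at its lowest located minimum. The blind forecast that the propanoyl member would have the lower barrier does not hold: the barrier in electronic energy above the reactant at its lowest located minimum at ωB97M-V/def2-TZVP//B3LYP-D3(BJ)/def2-SVP in the gas phase for the cyanomethyl member, 41.0 kcal/mol, is lower than that for the propanoyl member, 42.1 kcal/mol. On the gap itself, the blind forecast of 1.5 kcal/mol for the gap by which the propanoyl member would lie below the other, both barriers taken in electronic energy above the reactant at its lowest located minimum at ωB97M-V/def2-TZVP//B3LYP-D3(BJ)/def2-SVP in the gas phase, came out 2.6 kcal/mol too large. Between the two members, the barrier in electronic energy above the reactant at its lowest located minimum at ωB97M-V/def2-TZVP//B3LYP-D3(BJ)/def2-SVP in the gas phase of the cyanomethyl member lies 1.1 kcal/mol below that of the propanoyl member. Here is a second pair of barriers to set beside those: the barrier in electronic energy above the reactant at its lowest located minimum at B3LYP-D3(BJ)/def2-SVP in the gas phase for the propanoyl member, 37.8 kcal/mol, and that for the cyanomethyl member, 38.0 kcal/mol, are about the same.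

Now for the transition states. The bond orders are of Wiberg's kind, in the IAO basis, at B3LYP-D3(BJ)/def2-SVP. The transition state is central in both members. Start at C7, where the group sits, and then work your way around the ring. The cyanomethyl member shows C7-N6 at 2.21 Å and C7-C8 at 1.56 Å and N6-O9 at 1.91 Å and C1-O2 at 2.29 Å at the transition state of the cyanomethyl member. The propanoyl member shows C7-N6 at 2.20 Å and C7-C8 at 1.56 Å and N6-O9 at 1.92 Å and C1-O2 at 2.21 Å at the transition state of the propanoyl member. The two members are about the same in the C7-N6 distance, the C7-C8 distance, the N6-O9 distance, the mean share of their change in bond order that the four forming and breaking bonds have made and the synchronicity, all at the transition state.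

What about the fourth bond, C1-O2? C1-O2 at the transition state of the propanoyl member, 2.21 Å, is shorter than that bond at the transition state of the cyanomethyl member, 2.29 Å.

How do the bonds stand within each member? At the transition state of the cyanomethyl member, C1-O2 is further along than N6-O9, and at the transition state of the propanoyl member, N6-O9 is less advanced than C1-O2. Next, compare N6-O9 with the new bond on nitrogen: N6-O9 is further along than C7-N6 at the transition state of the cyanomethyl member, and N6-O9 is further along than C7-N6 at the transition state of the propanoyl member.

Where does the step end? The reaction energy in electronic energy between the separate, relaxed molecules of the two sides at ωB97M-V/def2-TZVP//B3LYP-D3(BJ)/def2-SVP in the gas phase for the propanoyl member, -38.4 kcal/mol, and that for the cyanomethyl member, -37.7 kcal/mol, are about the same.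

Does the barrier go along with the C1-O2 distance at the transition state?

In this pair the lower barrier in electronic energy above the reactant at its lowest located minimum at ωB97M-V/def2-TZVP//B3LYP-D3(BJ)/def2-SVP in the gas phase goes with the longer C1-O2 distance at the transition state.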